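Let us put both reactants on the board and read them as drawn. The amino member is `[H]/N=[CH:2]\[C:1](=C)/[C:6](N)=[CH:5]\C`, the hydroxy member is `[H]/N=[CH:2]\[C:1](=C)/[C:6](O)=[CH:5]\C`. In each, C1 bears a terminal methylene group and the iminomethyl carbon C2. C1 is bonded to C6, C6 is doubly bonded to C5, and C5 carries a methyl group. The one thing we change is the group on C6: an amino group in one case, a hydroxy group in the other. C6 itself makes and gives up no bond to a new partner; it sits between C1 and C5, next to both atoms that do.

Now the products, `[H]/N=[CH:2]\[CH:5](C)[C:6](N)=[C:1]=C` and `[H]/N=[CH:2]\[C@H:5](C)[C:6](O)=[C:1]=C`. Setting reactant and product side by side, C2-C5 forms and C1-C2 breaks. C6-C1 rises to a double bond, and C6-C5 drops to a single bond. The reacting atoms C1, C2, C5 and C6 make a ring of four atoms at the saddle point.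

What would one say from the structures alone? The forecaster reasoned that the lone pair on the group at C6 would push electron density toward C5. It reasoned that C2 would be an electrophilic carbon, so that this push should support the new bond. The forecaster argued that a nitrogen lone pair should give more than an oxygen lone pair, since oxygen was thought to keep its pair more tightly. It therefore expected the amino member to have the lower barrier, and it expected a moderate margin, since both groups would differ in degree only.

Before any energy goes on the board, our convention: barriers are counted from the reactant as the data set optimised it on its own; unless something else is named they are given in electronic energy, in the gas phase, at B3LYP-D3/TZVP. The energies are the RGD1 data set's own, at B3LYP-D3/TZVP; the set assigned each saddle point to its reaction with a trained classifier and reports no path followed from any of them at a DFT level; bond orders and charges are ours, at B3LYP-D3(BJ)/def2-SVP on the data set's geometries. On which member sits where, the blind forecast that the amino member would have the lower barrier holds: the barrier in electronic energy at B3LYP-D3/TZVP in the gas phase (above the reactant as the data set optimised it on its own) for the hydroxy member, 82.0 kcal/mol, is higher than that for the amino member, 78.7 kcal/mol. As for the size of the difference, the blind forecast of 3.0 kcal/mol for the gap by which the amino member would lie below the other, both barriers taken in electronic energy at B3LYP-D3/TZVP in the gas phase (above the reactant as the data set optimised it on its own), came out 0.3 kcal/mol too small, which counts as a hit. In the calculation, the barrier in electronic energy at B3LYP-D3/TZVP in the gas phase (above the reactant as the data set optimised it on its own) of the hydroxy member lies 3.3 kcal/mol above that of the amino member.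

Next we look at where the step finishes: the reaction energy in electronic energy at B3LYP-D3/TZVP in the gas phase (between the molecules of the two sides, each as the data set optimised it on its own) for the amino member, 14.4 kcal/mol, and that for the hydroxy member, 15.1 kcal/mol, are about the same.

Now the two saddle points, one bond at a time. C5 is the neighbour of C6 that receives the new bond, and we ask about C2-C5: C2-C5 at the transition state of the amino member, 1.88 Å, is shorter than that bond at the transition state of the hydroxy member, 2.07 Å. Then the bond on the other side of C6: C1-C2 at the transition state of the hydroxy member, 2.06 Å, is longer than that bond at the transition state of the amino member, 1.90 Å.

For how far these bonds have changed we need a definition: bond orders are Wiberg bond orders in the IAO basis, at B3LYP-D3(BJ)/def2-SVP on the data set's geometries. With that in hand, the mean share of their change in bond order that the two forming and breaking bonds have made at the transition state of the amino member, 53%, and that at the transition state of the hydroxy member, 51%, are about the same, and the transition state is central in both members. Within the amino member, C2-C5 and C1-C2 are about equally far along at the transition state of the amino member. Within the hydroxy member, C1-C2 is further along than C2-C5 at the transition state of the hydroxy member. On the evenness of the two changes, the synchronicity at the transition state of the amino member, 1.00, is larger than that at the transition state of the hydroxy member, 0.73.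

Which C2-C5 distance at the transition state goes with which barrier?

In this pair the lower barrier in electronic energy at B3LYP-D3/TZVP in the gas phase goes with the shorter C2-C5 distance at the transition state.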